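Question: which bonds change in the step `[N-:1]=[N+:3]=[O:2].COC(=O)O[CH:4]=[C:9](C)C>>COC(=O)O[C@H:4]1[N:1]=[N:3][O:2][C:9]1(C)C`, and how high is its barrier?

The alkene carbon C4 bears one hydrogen and the oxygen of a methyl carbonate group, and its doubly bonded neighbour C9 bears two methyl groups. The step drawn here, read from left to right, is a 1,3-dipolar cycloaddition of nitrous oxide to an alkene. Nitrous oxide is drawn as a chain of three atoms, N1, N3 and O2, with N3 in the middle. N3 carries the formal positive charge, N1 carries the formal negative charge, and a double bond is drawn on each side of N3. The partner is a trisubstituted alkene. Two bonds form. O2-C9 joins the oxygen end of the chain to the carbon with the two methyl groups, and N1-C4 joins the nitrogen end to the carbon with the carbonate. C9-C4 drops to a single bond, and O2-N3 drops to a single bond. The product is a five-membered ring of C4, N1, N3, O2 and C9 with no formal charges. C4, drawn as a stereocentre, now bears N1, and C9 now bears O2.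

Measured from the separated molecules, the two barriers share one level, B3LYP-D3(BJ)/def2-SVP in the gas phase, which also gave geometries and harmonic frequencies; in this class two molecules meet at the saddle point. To the electronic barrier is added the change in zero-point energy, the energy that a molecule's vibrations keep even at absolute zero. This step's barrier goes from 24.9 kcal/mol in electronic energy to 25.6 kcal/mol with zero-point energy: by +0.7 kcal/mol. The corrections of 284 counted steps of the class have a median of +1.0 kcal/mol; four fifths lie from +0.7 kcal/mol to +1.2 kcal/mol; the step told here lies at the lower end of that range. A margin of 0.3 kcal/mol around the electronic barrier plus 1.0 kcal/mol took in at least four in five of these steps: keep it for a further step. On this step the rule predicts 25.9 kcal/mol, the calculation finds 25.6 kcal/mol, 0.3 kcal/mol away, inside the margin.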